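Ring first, the one at the saddle point of `CC(C)[N-:2]/[N+:4](C)=[N:9]/C.CC(=O)[C:7]#[CH:8]>>CC(=O)[C:7]1=[CH:8][N:9](C)[N:4](C)[N:2]1C(C)C`: the reacting atoms N2, N4, N9, C8 and C7 make a ring of five atoms, and every bond that changes lies on it.

As drawn, from left to right, this step is a 1,3-dipolar cycloaddition of an azimine to an alkyne.

Left partner, `C/[N:9]=[N+:4](\C)[N-:2]C(C)C`: an open chain of three nitrogens, neutral overall, with formal charges on neighbouring atoms. N2 at one end carries an isopropyl group and the formal negative charge. N4 in the middle carries a methyl group and the formal positive charge. N9 at the other end carries a methyl group as well. As drawn, N2 is tied to N4 by a single bond and N4 to N9 by a double bond.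

Right partner, `[CH:8]#[C:7]C(C)=O`: a ketone whose acetyl group sits directly on the alkyne. C7 carries the acetyl group and C8 carries one hydrogen, with a triple bond between them. Note to self: the carbon-oxygen double bond of the acetyl group stays out of the list of changes, and so do the isopropyl and methyl groups.

Now the pairing of the ends, read off the labels. The methyl-bearing end of the nitrogen chain meets the hydrogen-bearing alkyne carbon: the new bond N9-C8 forms. The isopropyl-bearing end meets the acetyl-bearing carbon: the new bond N2-C7 forms. That makes two new bonds, both from nitrogen to carbon, and nothing breaks as drawn. N9-N4 drops to a single bond. C8-C7 drops to a double bond.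

The product, `CC(=O)[C:7]1=[CH:8][N:9](C)[N:4](C)[N:2]1C(C)C`, is a neutral ring of three nitrogens in a row and two carbons, free of formal charges, with the acetyl group still on C7 and the hydrogen still on C8.

B3LYP-D3(BJ)/def2-SVP for energies, geometries and harmonic frequencies alike, ideal gases at 298.15 K and 1 atm each; in this class two molecules meet at the saddle point, and barriers count from the separated molecules.

The Gibbs free energy of activation is the electronic barrier plus the changes in zero-point energy and thermal enthalpy, plus the entropy term, which is minus the temperature times the change in entropy.

In electronic energy 3.7 kcal/mol, in free energy 17.6 kcal/mol: this reaction's correction comes to +13.9 kcal/mol.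

By itself the entropy term is +12.9 kcal/mol: two molecules that moved freely are one unit at the saddle point, and that motion is now vibration.

In the 338 reactions counted for this class the median correction is +13.7 kcal/mol, four in five from +12.1 kcal/mol to +14.7 kcal/mol; here it lies inside that range.

What to try on a further reaction of the class: add 13.7 kcal/mol, allow a margin of 1.6 kcal/mol; at least four cases in five stayed inside that.

Here: 3.7 kcal/mol plus 13.7 kcal/mol makes 17.4 kcal/mol, against 17.6 kcal/mol computed: 0.2 kcal/mol apart, inside the margin.

How often such an estimate holds was counted on some computed cases of the class; for further cases it may hold less often.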